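Start with the bonds, and keep the labelled reaction before you: `CN(C[CH2:6][CH2:8][NH2:5])[C:9]#[N:4]>>CN1C[CH2:6]/[C:9]1=[N:4]\[H].[NH:5]=[CH2:8]`. Two bonds have to be made: C6-C9 forms, and N4-H5 forms. Two bonds have to go: C8-C6 breaks, and N5-H5 breaks. Alongside these, C8-N5 rises to a double bond, and C9-N4, the triple bond of the cyano group, is drawn as a double bond in the product.

What does that do to the molecule? The reactant `CN([C:9]#[N:4])C[CH2:6][CH2:8][NH2:5]` is an open chain that carries an amino group at one end and a cyano group on the methylated nitrogen. C6 gives up its neighbour C8 and takes C9 in exchange, so a ring closes. You can count it in the drawn product `[H]/[N:4]=[C:9]1\[CH2:6]CN1C`: four atoms, namely the methylated nitrogen, two methylene carbons and C9, with the imine nitrogen N4 outside the ring. What is left of the chain end, C8 and N5, departs as `[CH2:8]=[NH:5]`. And where does H5 go? It leaves N5 and ends on N4.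

Now trace the reacting atoms at the saddle point: C6, C8, N5, H5, N4, C9, and back to C6. They form a ring of six atoms there.

Before any energy, you need the convention: the level is B3LYP-D3(BJ)/def2-SVP in the gas phase and the energies are given in electronic energy, unless something else is named; a barrier is counted from the minimum at the reactant end of the path. The saddle point and the minima on both sides of it were optimised once, and the two other levels are single points on those structures. So here are your questions. How high is the barrier? And what happens to that number when the level is changed?

Take the shifts one by one. For the first of the other levels, in electronic energy in the gas phase, the change from B3LYP-D3(BJ)/def2-SVP to M06-2X/def2-TZVP//B3LYP-D3(BJ)/def2-SVP raises the barrier, counted from the minimum at the reactant end of the path, by 10.1 kcal/mol. For the second, in electronic energy in the gas phase, the change from B3LYP-D3(BJ)/def2-SVP to ωB97M-V/def2-TZVP//B3LYP-D3(BJ)/def2-SVP raises the barrier, counted from the minimum at the reactant end of the path, by 9.8 kcal/mol.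

What, then, are the barriers themselves? In the same order of levels, with the saddle point and the minima on both sides kept as optimised at B3LYP-D3(BJ)/def2-SVP, the barrier in electronic energy above the minimum at the reactant end of the path in the gas phase comes to 69.7 kcal/mol at B3LYP-D3(BJ)/def2-SVP, 79.8 kcal/mol at M06-2X/def2-TZVP and 79.5 kcal/mol at ωB97M-V/def2-TZVP.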